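`C[N+:2]([B-:4](F)(F)[CH2:5][C:7](c1ccco1)=[CH2:3])=[CH2:1]`

Boron and nitrogen stand side by side in the reactant. B4 carries two fluorine atoms and a formal negative charge, and it is bonded to N2 and to the methylene carbon C5. N2 carries a methyl group and a formal positive charge, and a double bond joins it to the methylene end C1. C5 is bonded to C7, and C7 bears a furan ring and a double bond to the methylene end C3. The step is drawn as `C[N+:2]([B-:4](F)(F)[CH2:5][C:7](c1ccco1)=[CH2:3])=[CH2:1]>>C[N:2]([B:4](F)F)[CH2:1][CH2:3][C:7](c1ccco1)=[CH2:5]`. As drawn, from left to right, this step is a transfer of the allyl group from boron to the imine carbon within the adduct of an allylborane with an imine, over a ring of six, giving an aminoborane.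

Reading the two sides against each other, C3-C1 forms and C5-B4 breaks. C3-C7 drops to a single bond, C7-C5 rises to a double bond and N2-C1 drops to a single bond. In the product the furan ring still stands on C7, now with C5 as the methylene end of its double bond, while B4 keeps both fluorine atoms and N2 keeps its methyl group. The formal charges of the reactant are gone from the drawing. At the saddle point between the two sides, the reacting atoms C1, N2, B4, C5, C7 and C3 form a ring of six in a boat form. That saddle point and the minima on both sides were optimised at B3LYP-D3(BJ)/def2-SVP, and every other level here is a single point on those geometries. How high is the barrier at the level of the geometry, how far does the number differ at each of the three other levels, and what is the reaction energy at each?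

Here the level is B3LYP-D3(BJ)/def2-SVP in the gas phase, energies are told in electronic energy and a barrier is measured from the reactant at its lowest located minimum, save where something else is named. For the first of the three other levels, in electronic energy in the gas phase, the change from B3LYP-D3(BJ)/def2-SVP to B3LYP/6-31G(d)//B3LYP-D3(BJ)/def2-SVP moves the barrier, counted from the reactant at its lowest located minimum, by 0.4 kcal/mol: the two values count as about the same. For the second, in electronic energy in the gas phase, the change from B3LYP-D3(BJ)/def2-SVP to B3LYP-D3(BJ)/def2-TZVP//B3LYP-D3(BJ)/def2-SVP moves the barrier, counted from the reactant at its lowest located minimum, by 0.9 kcal/mol: the two values count as about the same. For the third, in electronic energy in the gas phase, the change from B3LYP-D3(BJ)/def2-SVP to M06-2X/def2-TZVP//B3LYP-D3(BJ)/def2-SVP raises the barrier, counted from the reactant at its lowest located minimum, by 4.1 kcal/mol. For this step, one set of structures, the saddle point and the minima on both sides as optimised at B3LYP-D3(BJ)/def2-SVP, gives a barrier in electronic energy above the reactant at its lowest located minimum in the gas phase of 10.6 kcal/mol at B3LYP-D3(BJ)/def2-SVP, 10.2 kcal/mol at B3LYP/6-31G(d), 11.5 kcal/mol at B3LYP-D3(BJ)/def2-TZVP and 14.7 kcal/mol at M06-2X/def2-TZVP.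

Now the reaction energies. The step from reactant to product comes with a -24.1 kcal/mol reaction energy between the reactant and the product, each at its lowest located minimum, in electronic energy at B3LYP-D3(BJ)/def2-SVP in the gas phase. Next in the order of levels stands a -24.6 kcal/mol reaction energy between the reactant and the product, each at its lowest located minimum, in electronic energy at B3LYP/6-31G(d)//B3LYP-D3(BJ)/def2-SVP in the gas phase. Then comes a -23.0 kcal/mol reaction energy between the reactant and the product, each at its lowest located minimum, in electronic energy at B3LYP-D3(BJ)/def2-TZVP//B3LYP-D3(BJ)/def2-SVP in the gas phase. The last of the four levels brings a -24.2 kcal/mol reaction energy between the reactant and the product, each at its lowest located minimum, in electronic energy at M06-2X/def2-TZVP//B3LYP-D3(BJ)/def2-SVP in the gas phase.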